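I look at the drawing before anything else: `C/[N:2]=[N+:4](\C)[N-:7]c1c(F)c(F)c(F)c(F)c1F.Br[C:5]#[CH:9]>>C[N:2]1[N:4](C)[N:7](c2c(F)c(F)c(F)c(F)c2F)[C:5](Br)=[CH:9]1`. A methyl group sits on N2, a second methyl group sits on N4, and a pentafluorophenyl ring sits on N7. N4 carries the formal plus charge and N7 the formal minus charge. Bromine sits on C5, and C9 carries a hydrogen.

The step drawn here, read from left to right, is a 1,3-dipolar cycloaddition of an azimine to an alkyne.

Two bonds must form, N2-C9 and N7-C5. N2-N4 drops to a single bond. The new ring holds five atoms: N2, N4, N7, C5 and C9. I commit to that reading of the drawing.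

How hard should the step be? From the structures one would expect an azimine to be a high-energy dipole with weak nitrogen-nitrogen pi bonding, ready to react. The forecaster reasoned that the pentafluorophenyl group would spread the negative charge on N7 and temper that end. It argued that this would raise the barrier somewhat.

And how far down should it go? The forecaster expected two strong carbon-nitrogen sigma bonds to replace one alkyne pi bond and the weak nitrogen-nitrogen pi bond. It assumed that the charge separation would be quenched as well. It reasoned that three adjacent nitrogens with repelling lone pairs would take some of that gain back. The step should still run clearly downhill.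

Now I fix my terms. What follows is electronic energy at ωB97M-V/def2-TZVP on geometries from B3LYP-D3(BJ)/def2-SVP in the gas phase wherever nothing else is named, with each barrier counted from the separated molecules.

I take a barrier of 18.7 kcal/mol in electronic energy above the separated molecules at ωB97M-V/def2-TZVP//B3LYP-D3(BJ)/def2-SVP in the gas phase as my baseline.

The blind forecast of 16.0 kcal/mol for the barrier in electronic energy above the separated molecules at ωB97M-V/def2-TZVP//B3LYP-D3(BJ)/def2-SVP in the gas phase came out 2.7 kcal/mol too low.

I stay on this saddle point and change the kind of energy. Zero-point energy is the vibrational energy that a molecule keeps even at absolute zero. With that term I write a barrier of 19.5 kcal/mol in electronic energy with zero-point energy above the separated molecules at ωB97M-V/def2-TZVP//B3LYP-D3(BJ)/def2-SVP in the gas phase. Enthalpy gives a barrier of 18.9 kcal/mol in enthalpy above the separated molecules at ωB97M-V/def2-TZVP//B3LYP-D3(BJ)/def2-SVP in the gas phase. Free energy gives a barrier of 31.1 kcal/mol in free energy (harmonic, 1 atm) above the separated molecules at ωB97M-V/def2-TZVP//B3LYP-D3(BJ)/def2-SVP in the gas phase. For the low modes I note a barrier of 31.7 kcal/mol in free energy (low modes after Grimme, 1 atm) above the separated molecules at ωB97M-V/def2-TZVP//B3LYP-D3(BJ)/def2-SVP in the gas phase. The standard state is my last switch, and it gives a barrier of 29.2 kcal/mol in free energy (harmonic, 1 M) above the separated molecules at ωB97M-V/def2-TZVP//B3LYP-D3(BJ)/def2-SVP in the gas phase. Both switches at once give a barrier of 29.9 kcal/mol in free energy (low modes after Grimme, 1 M) above the separated molecules at ωB97M-V/def2-TZVP//B3LYP-D3(BJ)/def2-SVP in the gas phase.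

Now I keep the geometries and change the method. The barrier in electronic energy above the separated molecules in the gas phase, always with the saddle point and the minima on both sides as optimised at B3LYP-D3(BJ)/def2-SVP, comes to 11.8 kcal/mol at B3LYP-D3(BJ)/def2-SVP, 17.0 kcal/mol at B3LYP-D3(BJ)/def2-TZVP, 19.4 kcal/mol at M06-2X/def2-TZVP, 15.9 kcal/mol at PBE0-D3(BJ)/def2-TZVP and 18.7 kcal/mol at ωB97M-V/def2-TZVP.

I check each method against the level of the geometries.

Set against B3LYP-D3(BJ)/def2-SVP, B3LYP-D3(BJ)/def2-TZVP//B3LYP-D3(BJ)/def2-SVP raises the barrier, counted from the separated molecules, by 5.2 kcal/mol, both in electronic energy in the gas phase.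

Set against B3LYP-D3(BJ)/def2-SVP, M06-2X/def2-TZVP//B3LYP-D3(BJ)/def2-SVP raises the barrier, counted from the separated molecules, by 7.6 kcal/mol, both in electronic energy in the gas phase.

Set against B3LYP-D3(BJ)/def2-SVP, PBE0-D3(BJ)/def2-TZVP//B3LYP-D3(BJ)/def2-SVP raises the barrier, counted from the separated molecules, by 4.1 kcal/mol, both in electronic energy in the gas phase.

Where does the step lead? The path ends with a -51.8 kcal/mol reaction energy in electronic energy between the minima at the two ends of the path at B3LYP-D3(BJ)/def2-SVP in the gas phase. I also note a -52.4 kcal/mol reaction energy in electronic energy between the minima at the two ends of the path at ωB97M-V/def2-TZVP//B3LYP-D3(BJ)/def2-SVP in the gas phase. The last entry is a -57.4 kcal/mol reaction energy in electronic energy between the separate, relaxed molecules of the two sides at ωB97M-V/def2-TZVP//B3LYP-D3(BJ)/def2-SVP in the gas phase.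

The blind forecast of -40.0 kcal/mol for the reaction energy in electronic energy between the separate, relaxed molecules of the two sides at ωB97M-V/def2-TZVP//B3LYP-D3(BJ)/def2-SVP in the gas phase came out 17.4 kcal/mol too high.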